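A: Look at which groups sit on the reacting atoms in `Fc1cc(F)cc(-c2ccc[c:5]([N+:1]#[C-:9])c2)c1>>Fc1cc(F)cc(-c2ccc[c:5]([C:9]#[N:1])c2)c1`. On the left, C5 is a ring carbon that carries the isocyano group through N1, and C9 is the terminal carbon of that group.

B: And what stands next to C5?

A: Its two ring neighbours each carry a hydrogen. One of them lies between C5 and the carbon that holds the second ring, so the two substituents stand meta to each other.

B: What does the second ring carry?

A: Two fluorines, each meta to the bond between the rings. Both rings are six-membered, and this skeleton with its fluorines is drawn alike on both sides of the arrow.

B: Which formal charges are drawn?

A: In the reactant N1 bears a plus charge and C9 a minus charge. The product bears none. On the right, C5 carries a cyano group through C9, and N1 is the terminal atom.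

B: So which bonds have to change?

A: C5-C9 forms and C5-N1 breaks. That makes one bond formed and one broken, both at the same ring carbon. The triple bond between the two atoms of the group is drawn on both sides.

B: So the group keeps both its atoms and swaps the one attached to the ring?

A: As drawn, yes. Nothing joins and nothing leaves, and reactant and product are isomers. The whole change is a matter of which end of the group holds on to the ring.

B: How high is the barrier to that swap?

A: Each number in a solvent rests on single points at the gas-phase geometries, in electronic energy at B3LYP-D3(BJ)/def2-SVP, and is set against the gas phase; the barrier is counted from the minimum at the reactant end of the path; up to 0.5 kcal/mol counts as about the same. For this step the calculation finds a barrier of 42.2 kcal/mol in the gas phase.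

B: With the conductor-like model, acetonitrile raises the barrier by 0.3 kcal/mol; toluene raises it by 0.1 kcal/mol: both count as about the same as in the gas phase. With SMD, acetonitrile lowers the barrier by 0.5 kcal/mol; toluene lowers it by 0.3 kcal/mol: both count as about the same as in the gas phase.

A: Between the conductor-like model and SMD the barrier differs most for acetonitrile: by 0.8 kcal/mol, SMD's being the lower.

B: By charge is meant the IAO charge.

A: As drawn, C5 is the ring carbon, N1 the nitrogen of the isocyano group and C9 its terminal carbon; C5-C9 forms and C5-N1 breaks.

B: At the transition state the labelled atoms bear about as much charge, signs aside, as at the reactant end of the path. In every 100 steps computed alike whose labelled atoms bear about as much charge, signs aside, at the transition state, acetonitrile in the conductor-like model lowers the barrier in 51, raises it in 16 and leaves it about the same in 33: this step belongs to the 33 with about the same barrier; in SMD acetonitrile leaves this step's barrier about the same.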